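What could a forecaster see before any calculation? It had the drawn structures, the list of bonds that change, the level and the medium, but not one computed number. The step is drawn as `C=[C:5](C)[C:8](=[O:2])/[C:4](C)=N/N>>[O+:2]#[C-:8].C=[C:5](C)/[C:4](C)=N/N`. On the left, C8 carries O2 and sits between two carbons: C5, which bears a methyl group and a methylene end, and C4, which bears a methyl group and a double bond to nitrogen. On the right, C8 and O2 stand alone as carbon monoxide. Two bonds break, C8-C4 and C8-C5, and one forms, C4-C5, while the carbon-oxygen bond is drawn double on the left and triple on the right. Neither side of the drawing holds a ring.

The forecaster reasoned that the skeleton would have to bend sharply to let C4 and C5 bond, while both links to C8 would stretch. It thought that two carbon-carbon single bonds would be given up for one new single bond and a stronger carbon-oxygen bond. The forecaster concluded that the barrier would have to pay for all this bending and stretching. The forecaster pictured C4-C5 as partly formed at the saddle point. C8-C5 should be stretched and should still be recognisably bonded. The transition state should stand around the midpoint of the path.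

What has to be known first is whether a saddle point lies between these two ends at all. The calculation locates one with a single imaginary frequency of 617i cm-1. Which distance tests the new bond? The finished bond has a C4-C5 distance of 1.49 Å at the product end of the path, the yardstick for anything at the saddle point. How much of the approach is still open there? The optimised structure has a C4-C5 distance of 1.96 Å at the transition state. The forecast of 1.98 Å for C4-C5 is 0.02 Å longer than the calculated value and counts as a hit.

The breaking bonds need the same care, each read against its own starting distance. For C8-C5 the path shows a C8-C5 distance of 1.50 Å at the reactant end of the path and a C8-C5 distance of 2.18 Å at the transition state. The forecast of 1.70 Å for C8-C5 is 0.48 Å shorter than the calculated value. C8-C4 needs the same reading, with a C8-C4 distance of 1.49 Å at the reactant end of the path and a C8-C4 distance of 1.43 Å at the transition state. The forecast that both links to C8 would stretch does not hold there: C8-C4 has shortened.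

Distances alone leave open what the step costs. An energy needs its terms: what follows is electronic energy at M06-2X/def2-TZVP on geometries from B3LYP-D3(BJ)/def2-SVP in the gas phase wherever nothing else is named, with each barrier counted from the minimum at the reactant end of the path. For the two ends of the path, the calculation arrives at a reaction energy in electronic energy between the minima at the two ends of the path at M06-2X/def2-TZVP//B3LYP-D3(BJ)/def2-SVP in the gas phase that comes to 6.5 kcal/mol. Between them lies the saddle point, and here the computed profile has a barrier of 91.7 kcal/mol in electronic energy above the minimum at the reactant end of the path at M06-2X/def2-TZVP//B3LYP-D3(BJ)/def2-SVP in the gas phase. The blind forecast of 55.0 kcal/mol for the barrier in electronic energy above the minimum at the reactant end of the path at M06-2X/def2-TZVP//B3LYP-D3(BJ)/def2-SVP in the gas phase lies 36.7 kcal/mol under the calculated value.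

One question remains: where on the path does the saddle point stand? Answering it takes bond orders. The bond orders are of Wiberg's kind, in the IAO basis and the charges are IAO charges, at B3LYP-D3(BJ)/def2-SVP. The new bond shows a bond order of 0.41 for C4-C5 at the transition state, and C8-C5 shows a bond order of 0.27 for C8-C5. What of the other two bonds? C8-C4 shows a bond order of 1.09 for C8-C4, and C8-O2 shows a bond order of 2.19 for C8-O2. A bond order means little until it is set against its endpoint, so the next thing to ask is how much of each change has been made. C4-C5 has covered 38% of the way to its product bond order, and C8-C5 has covered 73% of the way to its product bond order. For the remaining bond, C8-C4 has covered -6% of the way to its product bond order. The atom that leaves deserves a look as well: the path shows a charge of 0.33 e on C8 at the reactant end of the path and a charge of 0.49 e on C8 at the transition state. And which motion carries the system across the saddle point? Of the stretching of the three forming and breaking bonds in the imaginary mode, C4-C5 makes up 75%, and of the stretching of the three forming and breaking bonds in the imaginary mode, C8-C5 makes up 21%. One figure covers the whole step: the three forming and breaking bonds have made 35% of their change in bond order on average at the transition state. The blind forecast that the transition state would be central does not hold: the transition state is early.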